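`Cn1cc[n:9]c1.C=CC[CH2:5][Cl:6]`

The bonds to watch are N9-C5 and C5-Cl6, and here is the reaction as drawn: `Cn1cc[n:9]c1.C=CC[CH2:5][Cl:6]>>C=CC[CH2:5][n+:9]1ccn(C)c1.[Cl-:6]`. What do you see on the left? One reactant is a ring of five atoms holding two nitrogens, and one of those nitrogens carries a methyl group. The other nitrogen is N9, and it carries no substituent. The other reactant is a chain of four carbons with a double bond at one end. C5 stands at the far end of that chain and bears Cl6. Now read from left to right. N9-C5 forms. C5-Cl6 breaks. The neutral pair ends as a positively charged ring and a chloride ion, and the double bond of the chain stays as drawn.

The step drawn here, read from left to right, is a Menshutkin-type alkylation of an azine or azole at nitrogen by an alkyl halide.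

Now you have questions to put. How high is the barrier? Counted from where? What happens to the number when you keep the structures and change the level?

Fix the convention for the energies: unless something else is named, barriers are counted from the separated molecules and given in electronic energy, in a conductor-like polarizable continuum model of acetonitrile, at ωB97M-V/def2-TZVP//B3LYP-D3(BJ)/ma-def2-SVP (with p functions on hydrogen); the geometries were optimised in that medium too. On that count, the calculation gives a 20.1 kcal/mol barrier at ωB97M-V/def2-TZVP//B3LYP-D3(BJ)/ma-def2-SVP (with p functions on hydrogen) in a conductor-like polarizable continuum model of acetonitrile, in electronic energy, above the separated molecules.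

From where else can you count? Two partners can also start from the complex they form. Take that complex as your zero, and the same saddle point carries a 23.4 kcal/mol barrier at ωB97M-V/def2-TZVP//B3LYP-D3(BJ)/ma-def2-SVP (with p functions on hydrogen) in a conductor-like polarizable continuum model of acetonitrile, in electronic energy, above the complex of the two partners. Now put the same question at the level of the geometries. Counted from the complex of the two partners the barrier in electronic energy at B3LYP-D3(BJ)/ma-def2-SVP (with p functions on hydrogen) in a conductor-like polarizable continuum model of acetonitrile is 4.1 kcal/mol higher than counted from the separated molecules. One caution: in a basis of this size each partner borrows the other's basis functions once the two are close, which lowers the complex and the transition state by a few kcal/mol against the separated molecules (basis-set superposition).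

Let us leave the zero alone and turn to the level. What does each one give? Level after level on the same structures (the saddle point and the minima on both sides, from B3LYP-D3(BJ)/ma-def2-SVP (with p functions on hydrogen)), the barrier in electronic energy above the separated molecules in a conductor-like polarizable continuum model of acetonitrile reads 13.5 kcal/mol at B3LYP-D3(BJ)/ma-def2-SVP (with p functions on hydrogen), 15.8 kcal/mol at B3LYP-D3(BJ)/def2-TZVP, 19.2 kcal/mol at PBE0-D3(BJ)/def2-TZVP and 20.1 kcal/mol at ωB97M-V/def2-TZVP.

And where does the step lead? The step has a reaction energy of -28.0 kcal/mol at B3LYP-D3(BJ)/ma-def2-SVP (with p functions on hydrogen) in a conductor-like polarizable continuum model of acetonitrile, in electronic energy, between the minima at the two ends of the path. The same path has a reaction energy of -20.7 kcal/mol at ωB97M-V/def2-TZVP//B3LYP-D3(BJ)/ma-def2-SVP (with p functions on hydrogen) in a conductor-like polarizable continuum model of acetonitrile, in electronic energy, between the minima at the two ends of the path.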